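`CCO[C:11]1=[CH:10][CH2:13][CH2:9][CH:6]=[C:4]1C.Cl[C:2]#[CH:1]`

Bonds to make and break: H13-C1, H9-C2, H13-C13 and C9-H9, in the reaction as drawn for the ethoxy member, `CCO[C:11]1=[CH:10][CH2:13][CH2:9][CH:6]=[C:4]1C.Cl[C:2]#[CH:1]>>CCO[c:11]1[cH:10][cH:13][cH:9][cH:6][c:4]1C.Cl[CH:2]=[CH2:1]`. H13-C1 and H9-C2 form; H13-C13 and C9-H9 break. Read it hydrogen by hydrogen: H13 goes from C13 to C1, and H9 goes from C9 to C2. C13 and C9 are neighbours in the ring, each carrying two hydrogens as drawn, and each hands over one of them. The receiving end is the alkyne `[CH:1]#[C:2]Cl`, where C2 carries the chlorine and C1 carries its own hydrogen. C1-C2 is triple on the left of the arrow and double on the right, in `C=CCl`.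

Now the ring partner. The ring of `CCO[C:11]1=[CH:10][CH2:13][CH2:9][CH:6]=[C:4]1C` has six carbons. As drawn, its double bonds are C11-C10 and C6-C4, and C13 and C9 are the two saturated positions. In `CCO[c:11]1[cH:10][cH:13][cH:9][cH:6][c:4]1C` all six ring carbons are drawn alike, with the ethoxy group still on C11 and the methyl group still on C4.

What changes from member to member is the group on C11, and nothing else. Besides the ethoxy member there are the propyl member, `CCC[C:11]1=[CH:10][CH2:13][CH2:9][CH:6]=[C:4]1C`, the methoxy member, `CO[C:11]1=[CH:10][CH2:13][CH2:9][CH:6]=[C:4]1C`, and the acetoxymethyl member, `CC(=O)OC[C:11]1=[CH:10][CH2:13][CH2:9][CH:6]=[C:4]1C`. Their ring products are `CCC[c:11]1[cH:10][cH:13][cH:9][cH:6][c:4]1C`, `CO[c:11]1[cH:10][cH:13][cH:9][cH:6][c:4]1C` and `CC(=O)OC[c:11]1[cH:10][cH:13][cH:9][cH:6][c:4]1C`, and the alkyne is the same throughout. Nothing inside the varied group forms or breaks as drawn, and C11 itself is in none of the four bonds above. Where does the group sit, then? C11 is joined to C10 and C4, and C10 is joined to C13. Counted along the ring, C11 stands two bonds from C13 and three bonds from C9.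

Sorting by the atom attached to C11 gives two pairs. The ethoxy and methoxy groups are attached through oxygen, with two carbons in the chain past the oxygen in ethoxy and one in methoxy. The propyl and acetoxymethyl groups are attached through a methylene carbon. In the propyl member that carbon bears another carbon of the chain; in the acetoxymethyl member it bears the oxygen of an ester group.

Questions to keep open. How high is the barrier for each member, and does the split into two pairs show up in the barriers? Which other quantity changes along with the barrier? How far along are the four bonds at the transition state, and do they change evenly?

Energies, then. Energies are given in electronic energy at ωB97M-V/def2-TZVP//B3LYP-D3(BJ)/def2-SVP in the gas phase and a barrier is counted from the separated molecules, unless something else is named.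

How high? In the calculation, in rising order of the barrier in electronic energy above the separated molecules at ωB97M-V/def2-TZVP//B3LYP-D3(BJ)/def2-SVP in the gas phase: the acetoxymethyl member, 32.5 kcal/mol, and the propyl member, 32.9 kcal/mol, and the ethoxy member, 33.1 kcal/mol, and the methoxy member, 33.1 kcal/mol, about the same. The four members span a range of 0.6 kcal/mol between the lowest and the highest value of the barrier in electronic energy above the separated molecules at ωB97M-V/def2-TZVP//B3LYP-D3(BJ)/def2-SVP in the gas phase in the series. Beside it goes a range of 0.5 kcal/mol between the lowest and the highest value of the barrier in electronic energy above the separated molecules at B3LYP-D3(BJ)/def2-SVP in the gas phase in the series.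

One other quantity at a time, starting with the energy of the whole reaction. What does each member give between its two sides? For the four computed reactions, in rising order of the reaction energy in electronic energy between the separate, relaxed molecules of the two sides at ωB97M-V/def2-TZVP//B3LYP-D3(BJ)/def2-SVP in the gas phase: the propyl member, -56.4 kcal/mol, and the acetoxymethyl member, -56.3 kcal/mol, and the ethoxy member, -55.8 kcal/mol, and the methoxy member, -55.6 kcal/mol, about the same.

On to the transition state, and to how far the bonds have come. Bond orders are Wiberg bond orders in the IAO basis, at B3LYP-D3(BJ)/def2-SVP.

Where on the path does the saddle point stand? The transition state is early in all four members. For a figure on that, on average the four forming and breaking bonds stand at 31% of their change in bond order at the transition state of the ethoxy member, and on average the four forming and breaking bonds stand at 31% of their change in bond order at the transition state of the propyl member. Going through the other pair, on average the four forming and breaking bonds stand at 31% of their change in bond order at the transition state of the methoxy member, and on average the four forming and breaking bonds stand at 31% of their change in bond order at the transition state of the acetoxymethyl member.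

How evenly do the bonds change? The calculation arrives at a synchronicity of 0.98 at the transition state of the ethoxy member, next to a synchronicity of 0.97 at the transition state of the propyl member. The remaining two are a synchronicity of 0.98 at the transition state of the methoxy member and a synchronicity of 0.98 at the transition state of the acetoxymethyl member.

Then the distances, one member at a time, each with its own particular point. How far has each hydrogen moved between its two carbons? The optimised ethoxy structure has 1.57 Å for H13-C1 and 1.53 Å for H9-C2 and 1.23 Å for H13-C13 and 1.23 Å for C9-H9 at the transition state of the ethoxy member. On progress around H9 there, C9-H9 and H9-C2 are about equally far along at the transition state of the ethoxy member.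

Now the two new bonds in the propyl member, where H13-C1 at the transition state of the propyl member, 1.58 Å, is longer than H9-C2, 1.52 Å. As for their progress, H9-C2 and H13-C1 are about equally far along at the transition state of the propyl member.

The two breaking bonds get their check in the methoxy member, where H13-C13 at the transition state of the methoxy member, 1.23 Å, and C9-H9, 1.24 Å, are about the same. Their progress comes out plainly: H13-C13 and C9-H9 are about equally far along at the transition state of the methoxy member.

For the acetoxymethyl member, the optimised structure has 1.57 Å for H13-C1 and 1.52 Å for H9-C2 and 1.23 Å for H13-C13 and 1.23 Å for C9-H9 at the transition state of the acetoxymethyl member. Around H13, at the transition state of the acetoxymethyl member, H13-C13 and H13-C1 are about equally far along.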